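`CC(C)[S@:3](=[O:8])[S:4][CH2:1]c1cc(F)cc(F)c1`

A: Take the ring of five atoms in which the bonds change: C1, S4, S3, O8 and H1, in that order round the ring, with H1 closing back onto C1. The step as drawn is `CC(C)[S@:3](=[O:8])[S:4][CH2:1]c1cc(F)cc(F)c1>>CC(C)[S:3][OH:8].Fc1cc(F)cc([CH:1]=[S:4])c1`.

B: Read the left side for me. What sits on those atoms?

A: S3 carries the isopropyl group and O8, and it is joined to S4. S4 is joined to C1, and C1 holds H1, a second hydrogen and the difluorophenyl ring.

B: And the right side?

A: S3 and O8 stay joined in `CC(C)[S:3][OH:8]`, now with the former H1 on O8. C1 and S4 stay joined in `Fc1cc(F)cc(C=S)c1`.

B: Which bonds does that drawing ask for?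

A: H1-O8 forms, H1-C1 breaks and S4-S3 breaks. C1-S4 rises to a double bond, and S3-O8 drops to a single bond. The step drawn here, read from left to right, is a syn elimination of a thiosulfinate over five centres, giving a thiocarbonyl compound and a sulfenic acid.

B: Then let us walk along the path. What do energies and bond orders mean here?

A: Unless something else is named, barriers are counted from the minimum at the reactant end of the path and given in electronic energy, in the gas phase, at B3LYP-D3(BJ)/def2-SVP. The bond orders are of Wiberg's kind, in the IAO basis.

B: H1 has to cross from C1 to O8. Look there, and at S4-S3.

A: For these atoms, 1% into the stretch of the path in which the bonds change, the electronic energy at B3LYP-D3(BJ)/def2-SVP in the gas phase stands at 3.1 kcal/mol above the minimum at the reactant end of the path; H1-O8 is 1.91 Å long (bond order 0.06), H1-C1 is 1.11 Å long (0.86), S4-S3 is 2.32 Å long (0.69).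

B: Where does the transition state lie?

A: 47% of the stretch of the path in which the bonds change lies before the transition state.

B: How far have the bonds come there?

A: Early or late is judged here by the bond orders: on average the three forming and breaking bonds have come 52% of their way at the transition state (early under 40%, late over 60%), which makes it central; the place on the way, in per cent of the stretch, is a second measure.

B: How high is the climb to it?

A: In the calculation the climb comes to a 14.3 kcal/mol barrier in electronic energy above the minimum at the reactant end of the path at B3LYP-D3(BJ)/def2-SVP in the gas phase. Right beside it stands a 23.9 kcal/mol barrier in electronic energy above the minimum at the reactant end of the path at ωB97M-V/def2-TZVP//B3LYP-D3(BJ)/def2-SVP in the gas phase.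

B: Do H1-C1 and H1-O8 change together or one after the other?

A: Along the path H1-C1 and H1-O8 change together.

B: And how do those two stand at the transition state?

A: H1-C1 and H1-O8 are about equally far along at the transition state.

B: Where does S4-S3 reach its midpoint?

A: S4-S3 is half changed at 49% of the stretch of the path in which the bonds change. The path has a single stage.

B: Take H1, O8 and S4-S3 once more, close to where the stretch runs out.

A: Here, 98% into the stretch of the path in which the bonds change, the electronic energy at B3LYP-D3(BJ)/def2-SVP in the gas phase stands at 7.0 kcal/mol above the minimum at the reactant end of the path; H1-O8 is 0.99 Å long (bond order 0.79), H1-C1 is 1.96 Å long (0.07), S4-S3 is 2.82 Å long (0.19). For the step as a whole, the calculation has a reaction energy of 5.8 kcal/mol in electronic energy between the minima at the two ends of the path at B3LYP-D3(BJ)/def2-SVP in the gas phase. The def2-SVP basis is too small for the bonds of oxidised sulfur. B3LYP-D3(BJ)/def2-SVP puts this step's reaction energy too low: on the same geometries ωB97M-V/def2-TZVP gives +16.0 kcal/mol.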